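I start with the frontier orbitals of the two molecules in this step, drawn as `CCC[C:5]#[N+:6][S-:9].[CH2:8]=[O:2]>>CCC[C:5]1=[N:6][S:9][O:2][CH2:8]1`. Here partner A is `CCC[C:5]#[N+:6][S-:9]`, which bears C5, N6 and S9, and partner B is `[CH2:8]=[O:2]`, which bears O2 and C8. Partner A has the HOMO of partner A at -5.7 eV at B3LYP-D3(BJ)/def2-SVP and the LUMO of partner A at -0.2 eV at B3LYP-D3(BJ)/def2-SVP. Partner B has the HOMO of partner B at -7.4 eV at B3LYP-D3(BJ)/def2-SVP and the LUMO of partner B at -1.3 eV at B3LYP-D3(BJ)/def2-SVP. I pair each filled orbital with the empty orbital of the other partner. The gap from the HOMO of partner B to the LUMO of partner A at B3LYP-D3(BJ)/def2-SVP, 7.1 eV, is larger than the gap from the HOMO of partner A to the LUMO of partner B at B3LYP-D3(BJ)/def2-SVP, 4.4 eV.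

As drawn, from left to right, this step is a 1,3-dipolar cycloaddition of a nitrile sulfide to a carbonyl group. This way round is one of two ways in which these two partners could add; calculation alone does not settle which way such partners take in an experiment.

Now I read the drawing. C5 carries the propyl chain and is triply bonded to N6. N6 carries S9. In partner B, C8 is doubly bonded to O2. Two bonds form: C5-C8 and S9-O2. C8-O2 drops to a single bond. C5-N6 is drawn triple on the left and double on the right. The product holds a five-membered ring.

I have four questions. What does the path look like? How far has each bond come at the saddle point? Which partner gives electrons? How high is the climb?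

I take the path. The saddle point has a single imaginary frequency of 405i cm-1. The path runs in one stage. In this structure I find lengths of 1.97 Å for C5-C8 and 2.51 Å for S9-O2 at the transition state. I set these against the product: a C5-C8 distance of 1.53 Å at the product end of the path and an S9-O2 distance of 1.73 Å.

Next I need bond orders and charges. The bond orders are of Wiberg's kind, in the IAO basis and the charges are IAO charges, at B3LYP-D3(BJ)/def2-SVP. The forming bonds show C5-C8 with a bond order of 0.43 at the transition state and S9-O2 with a bond order of 0.26. The two old multiple bonds show C5-N6 with a bond order of 2.04 and C8-O2 with a bond order of 1.58. How far does that put each new bond? C5-C8 stands at 43% of its change in bond order, and S9-O2 stands at 31% of its change in bond order. The two forming bonds have made 37% of their change in bond order on average. This is an early transition state.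

Now the electrons. Partner A has given up 0.22 e of charge at the transition state, and partner B has taken up 0.22 e of charge at the transition state. I check this on S9, comparing a charge of -0.09 e on S9 at the reactant end of the path with a charge of 0.20 e on S9 at the transition state. On O2 I compare a charge of -0.33 e on O2 at the reactant end of the path with a charge of -0.43 e on O2 at the transition state.

Energies come last. Unless something else is named, barriers are counted from the separated molecules and given in electronic energy, in the gas phase, at B3LYP-D3(BJ)/def2-TZVP//B3LYP-D3(BJ)/def2-SVP. The calculation gives a 12.1 kcal/mol barrier above the separated molecules, in electronic energy at B3LYP-D3(BJ)/def2-TZVP//B3LYP-D3(BJ)/def2-SVP in the gas phase. What does it cost to bend each partner into shape? The electronic distortion energy of partner A at B3LYP-D3(BJ)/def2-SVP in the gas phase, 19.0 kcal/mol, is larger than that of partner B, 8.0 kcal/mol. I want the whole balance on that basis. The 19.0 kcal/mol of electronic energy to distort partner A, the 8.0 kcal/mol of electronic energy to distort partner B and the electronic interaction energy of -16.9 kcal/mol between them add up to the barrier of 10.1 kcal/mol in electronic energy above the separated molecules at B3LYP-D3(BJ)/def2-SVP in the gas phase. Where does the step end? It ends at a -20.5 kcal/mol reaction energy between the separate, relaxed molecules of the two sides, in electronic energy at B3LYP-D3(BJ)/def2-TZVP//B3LYP-D3(BJ)/def2-SVP in the gas phase. For steps of this kind the more reliable ωB97M-V/def2-TZVP puts the reaction energy about 11 kcal/mol lower than B3LYP-D3(BJ)/def2-TZVP does, which would make it about -32 kcal/mol for this step. ωB97M-V/def2-TZVP also gives this step a barrier of 15.2 kcal/mol.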